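How should I read this step, what changes in it, and how far does its barrier depend on the kind of calculation?

Start with what sits at the reacting atoms in the drawing: `CCOC(=O)[C:6](=[O:9])[CH2:3][Si:2](C)(C)C>>CCOC(=O)[C:6]([O:9][Si:2](C)(C)C)=[CH2:3]`. The step drawn here, read from left to right, is a 1,3-shift of a silyl group from carbon to oxygen.

On the left stands one neutral, open-chain molecule with no ring anywhere in it. Its chain runs from an ethyl ester through a ketone to a silylmethyl end. C6 is the ketone carbon: it carries O9 by a double bond, and its two single bonds go to C3 and to the carbonyl carbon of the ester group. That ester carbon bears its own doubly bonded oxygen and the ethoxy group, which places two carbonyl groups side by side. C3 is a methylene carbon with two hydrogens, bonded to C6 on one side and to Si2 on the other. Si2 carries three methyl groups and C3, four carbon neighbours in all. O9 is bonded to C6 alone.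

Four atoms take part, Si2, C3, C6 and O9, and four bonds change among them. The Si2-C3 bond breaks and the Si2-O9 bond forms. The C3-C6 bond rises to a double bond, and the C6-O9 bond drops to a single bond. The three methyl groups remain on Si2, and the bonds of the ethyl ester are untouched.

The product, `[CH2:3]=[C:6]([O:9][Si:2](C)(C)C)C(=O)OCC`, is a silyl enol ether. O9 now bridges C6 and Si2, and C3 is a terminal methylene end doubly bonded to C6, which still bears the ester group.

Electronic energies in the gas phase, barriers from the reactant at its lowest located minimum; both levels on geometries from B3LYP-D3(BJ)/def2-SVP. This step's barrier is 37.5 kcal/mol at B3LYP-D3(BJ)/def2-SVP and 35.6 kcal/mol at B3LYP-D3(BJ)/def2-TZVP: it moves by -1.9 kcal/mol. The class's own record, 118 steps computed alike: a median move of -1.6 kcal/mol, eight of ten from -2.1 kcal/mol to -1.2 kcal/mol: this step lies inside that span. The barrier at B3LYP-D3(BJ)/def2-SVP with the class's median added came within 0.5 kcal/mol of the barrier at B3LYP-D3(BJ)/def2-TZVP in eight of ten or more of these steps: allow for as much on a next step of the class. This step's own sum, 35.9 kcal/mol, misses its barrier at B3LYP-D3(BJ)/def2-TZVP by 0.3 kcal/mol: within the allowance; without the median added the miss is 1.9 kcal/mol; this step is itself among the 118 steps counted.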